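Look at `C[c:1]1o[n:7][c:3](O)[c:8]1C` as it is drawn, and take stock of what hangs on the reacting atoms. You have a five-membered ring that holds one oxygen and one nitrogen side by side. C1 carries a methyl group and is bonded to the ring oxygen. C8 carries the other methyl group and sits between C1 and C3. C3 carries the hydroxyl group and is bonded to N7, and N7 is bonded to the ring oxygen.

Now look at the product, `C[C:1]12O[N:7]1[C:3](O)=[C:8]2C`. What is new? C1-N7 forms, across the ring. C1 and N7 each hold on to the ring oxygen, so the product is bicyclic, with C1 and N7 shared by both rings. What else do the drawings show? C3-N7 and C1-C8 drop to single bonds, and C3-C8 rises to a double bond. At the saddle point the reacting atoms C1 and N7 form a ring of three atoms together with the ring oxygen.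

The geometries of the saddle point and of the minima on both sides were optimised at B3LYP-D3(BJ)/def2-SVP; each other level is a single point on them. Two questions are open. How high is the barrier of this ring closure? And by how much does the number move when you change the level?

Before any energy, the convention: what follows is electronic energy at B3LYP-D3(BJ)/def2-SVP in the gas phase wherever nothing else is named, with each barrier counted from the minimum at the reactant end of the path. For the climb the calculation gives a barrier of 93.4 kcal/mol in electronic energy above the minimum at the reactant end of the path at B3LYP-D3(BJ)/def2-SVP in the gas phase. Where does the path end? The calculation puts the product at a 71.0 kcal/mol reaction energy in electronic energy between the minima at the two ends of the path at B3LYP-D3(BJ)/def2-SVP in the gas phase.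

Now go through the other levels, starting with the one that keeps the basis set. Here the calculation gives a barrier of 92.9 kcal/mol in electronic energy above the minimum at the reactant end of the path at B3LYP/def2-SVP//B3LYP-D3(BJ)/def2-SVP in the gas phase, along with a 70.2 kcal/mol reaction energy in electronic energy between the minima at the two ends of the path at B3LYP/def2-SVP//B3LYP-D3(BJ)/def2-SVP in the gas phase. As for the shift, set against B3LYP-D3(BJ)/def2-SVP, B3LYP/def2-SVP//B3LYP-D3(BJ)/def2-SVP moves the barrier, counted from the minimum at the reactant end of the path, by 0.6 kcal/mol, which counts as about the same, both in electronic energy in the gas phase.

Then comes the remaining level. The calculation gives a barrier of 91.3 kcal/mol in electronic energy above the minimum at the reactant end of the path at M06-2X/def2-TZVP//B3LYP-D3(BJ)/def2-SVP in the gas phase, along with a 66.7 kcal/mol reaction energy in electronic energy between the minima at the two ends of the path at M06-2X/def2-TZVP//B3LYP-D3(BJ)/def2-SVP in the gas phase. As for the shift, set against B3LYP-D3(BJ)/def2-SVP, M06-2X/def2-TZVP//B3LYP-D3(BJ)/def2-SVP lowers the barrier, counted from the minimum at the reactant end of the path, by 2.2 kcal/mol, both in electronic energy in the gas phase.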